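Each end of the three-atom chain in `[CH:3]#[N+:1][NH-:2]` carries one hydrogen atom: C3 at the carbon end, N2 at the nitrogen end, with N1 between them. In `C[C:9]#[C:6]CO` a methyl group sits on C9 and a hydroxymethyl group on C6. The product as drawn is `C[c:9]1[nH:2][n:1][cH:3][c:6]1CO`. The step drawn here, read from left to right, is a 1,3-dipolar cycloaddition of a nitrile imine to an alkyne. N1 carries the positive formal charge and N2 the negative one. C3-C6 forms between the carbon end of the chain and the alkyne carbon bearing the hydroxymethyl group, and N2-C9 forms between the nitrogen end and the alkyne carbon bearing the methyl group. C3-N1 and C6-C9, each a triple bond as drawn in the reactants, become ring bonds of the product, where the formal charges are gone. At the saddle point the reacting atoms form a ring of five atoms. Nothing was optimised in a solvent model: the gas-phase geometries are kept, and the energy in such a model is computed on them as they are; every barrier is taken from the separated molecules; the level is B3LYP-D3(BJ)/def2-SVP throughout, and the kind of energy is electronic. For this step a barrier of 7.0 kcal/mol in the gas phase stands beside one of 9.3 kcal/mol in a conductor-like polarizable continuum model of acetonitrile; the shift with the change of medium is +2.3 kcal/mol. Across the 341 steps counted in this class, a median shift of +2.1 kcal/mol is found, and a span of +1.3 kcal/mol to +3.1 kcal/mol for eight of ten; this step, itself counted, lies within that span. Where a further step of this class comes in, its barrier in the gas phase plus 2.1 kcal/mol stands for the one in the conductor-like model of acetonitrile, plus or minus 1.0 kcal/mol, the span's greatest distance from the median; that margin is on the change of medium alone. Worked through for this step, 7.0 kcal/mol plus 2.1 kcal/mol equals 9.1 kcal/mol; the barrier computed in the conductor-like model of acetonitrile is 9.3 kcal/mol, and that leaves 0.2 kcal/mol, inside the margin; without the 2.1 kcal/mol of the rule the gap is 2.3 kcal/mol.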